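Let us put on the board what the forecaster could see, and what was hidden from it. It had the drawn structures, the list of bonds that change, the level and the medium. It had no energy, no length and no bond order from any calculation. The reaction is `CC(=O)[C:1]#[N+:2][O-:4].CS[CH:9]=[CH2:7]>>CS[C@H:9]1[O:4][N:2]=[C:1](C(C)=O)[CH2:7]1`, and partner A is `CC(=O)[C:1]#[N+:2][O-:4]`, which bears C1, N2 and O4, and partner B is `[CH2:7]=[CH:9]SC`, which bears C7 and C9. Reading the drawing, C1-C7 forms and O4-C9 forms, so a ring closes. The product `CS[C@@H:9]1[CH2:7][C:1](C(C)=O)=[N:2][O:4]1` carries a ring of five atoms, with the methylthio group on C9 and the acetyl group on C1.

Now the reasoning from the structures alone. The forecaster reasoned that the acetyl group would make C1 the electrophilic end of its molecule. It thought that sulfur should push electron density onto the terminal carbon C7. The forecaster expected C7 to attack C1, and it expected O4 to close onto C9 next to sulfur. For the carbon-carbon contact the forecaster assumed that the usual distance of this family of cycloadditions would apply. The carbon-oxygen contact should, in the forecaster's view, be stretched by the sulfur substituent. On the energy, the forecaster argued that the matching of the two molecules should bring the barrier down, while it thought that bending the linear three-atom unit would still cost something. With both new bonds expected to be long and the bending expected to be partial, the forecaster judged that the transition state would be early.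

We turn to the optimised saddle point, where the reacting atoms form a ring of five atoms. We begin with the carbon-carbon contact, and the geometry has C1-C7 at 2.20 Å at the transition state. The forecast of 2.15 Å for C1-C7 was 0.05 Å too short, which counts as a hit. For scale, the finished ring has C1-C7 at 1.51 Å at the product end of the path. The other contact is the one from oxygen to the carbon beside sulfur, and the saddle point shows O4-C9 at 2.82 Å at the transition state. On that distance, the forecast of 2.45 Å for O4-C9 was 0.37 Å too short. In the closed ring we find O4-C9 at 1.46 Å at the product end of the path.

Lengths are one measure of how far the bonds have come, and bond orders are another. A word on definitions: bond orders are Wiberg bond orders in the IAO basis and charges are IAO charges, at B3LYP-D3(BJ)/def2-SVP. In these terms C1-C7 has made 26% of its change in bond order at the transition state, and O4-C9 has made 12% of its change in bond order. We can also write up that on average the two forming bonds stand at 19% of their change in bond order. As to the place of the saddle point on the path: the blind forecast that the transition state would be early holds: the transition state is early.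

Next we ask what each molecule pays to reach this shape. We need a convention for the energies, so let us write it in the corner of the board: unless something else is named, an energy here is an electronic energy at ωB97M-V/def2-TZVP on geometries from B3LYP-D3(BJ)/def2-SVP in the gas phase, and a barrier is counted from the separated molecules. Splitting the barrier into its parts at the level of the geometry, the 13.0 kcal/mol of electronic energy to distort partner A, the 1.9 kcal/mol of electronic energy to distort partner B and the electronic interaction energy of -13.7 kcal/mol between them add up to the barrier of 1.2 kcal/mol in electronic energy above the separated molecules at B3LYP-D3(BJ)/def2-SVP in the gas phase.

What remains is the height of the barrier itself. The calculation yields a barrier in electronic energy above the separated molecules at ωB97M-V/def2-TZVP//B3LYP-D3(BJ)/def2-SVP in the gas phase that comes to 6.7 kcal/mol. The blind forecast of 10.5 kcal/mol for the barrier in electronic energy above the separated molecules at ωB97M-V/def2-TZVP//B3LYP-D3(BJ)/def2-SVP in the gas phase was 3.8 kcal/mol too high.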